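The bonds to make and break in `[C:5](=[O:1])(C)[O:2][C@@:8]1([CH3:4])c2c(c(O)cc(c2C)OC)C(=O)OC1=C>>c1(c2c(c(C)c(cc2O)OC)[c:8](=[CH2:4])c(=C)o1)=O.[OH:1][C:5](C)=[O:2]`: O1-H4 forms, C8-O2 breaks, C4-H4 breaks. This is a loss of acetic acid from an acetate.

Now the neighbours. C8 carries no hydrogen; its four partners are O2, the methyl carbon C4, a carbon of the benzene ring, and the ring carbon with the exocyclic methylene. H4 is one of the three hydrogens on that methyl group, and C4 has two hydrogens in the product. The acetate is joined to C8 through O2, and O2 is bonded to C5, which also holds the carbonyl oxygen O1 and a methyl group. So the oxygen that takes up H4 is O1, and the oxygen that parts from C8 is O2: both belong to the same acetate, and both hang on C5. Drawn on the product side, C5-O1 becomes single, O2-C5 rises to a double bond and C8-C4 becomes a double bond. The phenol hydroxyl, the methoxy group and the ring methyl carry no labels, and none of their bonds stands on my list.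

Note for later: the Wiberg bond orders were computed with GFN2-xTB.

Open questions. How stretched is C8-O2 at the transition state, next to C4-H4? Does H4 sit closer to C4 or to O1 there? Inside the acetate, how far have C5-O1 and O2-C5 moved toward each other? What does C8-C4 look like? And how high does the barrier lie?

Baselines: the two bonds that have to break show C8-O2 measuring 1.46 Å at the path's start and C4-H4 measuring 1.08 Å at the start of the path. The acetic acid carries O1-H4 of length 0.97 Å at the path's product end.

The computed structure shows an O1-H4 length of 1.38 Å and C8-O2 at 2.13 Å and C4-H4 at 1.27 Å in the transition structure. Those three bonds carry a C8-O2 bond order of 0.22, a C4-H4 bond order of 0.52 and an O1-H4 bond order of 0.29. Inside the acetate, the two carbon-oxygen bonds show a C5-O1 bond order of 1.41 and an O2-C5 bond order of 1.49. Between the methyl carbon and C8 there is a C8-C4 bond order of 1.30.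

Energy now. For the height of this step, energies are gas-phase electronic energy, measured from the path's first minimum. The origin of both geometries and energies is a neural network potential, OrbMol v2. The potential stands in for ωB97M-V with def2-TZVPD. The electronic energies were corrected by a small network taught on related steps at the potential's target DFT level. The computation gives an activation barrier of 41.5 kcal/mol. And the products? The step comes out with a 3.1 kcal/mol reaction energy, between the minima at either end, the products staying together as one complex. The barrier is that of a single starting conformer. Electronic energies include no zero-point energy, while a hydrogen moves in this step.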